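Let us begin at the reactant end of the path, before any bond has started to change. You have two molecules in front of you, and the whole step is drawn in one line: `C[N-:6][N+:5]#[C:2]C(F)(F)F.C[C:3]#[C:4]CO>>C[n:6]1[n:5][c:2](C(F)(F)F)[c:3](C)[c:4]1CO`. The step drawn here, read from left to right, is a 1,3-dipolar cycloaddition of a nitrile imine to an alkyne.

What do you see on the left? The nitrile imine `C[N-:6][N+:5]#[C:2]C(F)(F)F` offers a chain of three reacting atoms: C2, N5 and N6. N6 carries the formal negative charge and N5 the formal positive charge, and C2 is joined to N5 by a triple bond. Which groups sit on this chain? C2 bears a trifluoromethyl group and N6 bears a methyl group. N5, in the middle, bears no group at all: its two neighbours are C2 and N6.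

Now the partner. The alkyne `C[C:3]#[C:4]CO` has C3 and C4 joined by a triple bond, and neither atom carries a hydrogen. Are its two ends alike? They are not: C3 bears a methyl group, and C4 bears a hydroxymethyl group, a methylene carbon with a hydroxyl on it.

Which atoms have to meet? Read the labels across to the product, `C[n:6]1[n:5][c:2](C(F)(F)F)[c:3](C)[c:4]1CO`. Two bonds form, C2-C3 and N6-C4. You can say that in words as well: the carbon with the trifluoromethyl group bonds to the alkyne carbon with the methyl group, and the nitrogen with the methyl group bonds to the alkyne carbon with the hydroxymethyl group.

What breaks? No bond breaks outright. C2-N5 and C3-C4 are drawn as triple bonds on the left, and on the right each of them is a bond of the new ring. N5-N6 joins the two nitrogens on both sides of the arrow.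

What do you have on the right, then? A neutral pyrazole, a five-membered ring running N6, N5, C2, C3, C4, with the formal charges gone. Every group has stayed on its atom. The methyl group on C3 now stands between the trifluoromethyl group on C2 and the hydroxymethyl group on C4, and that hydroxymethyl group stands next to the methyl group on N6.

Between these two ends of the path lies the saddle point, where the reacting atoms form a ring of five atoms.

Energies are electronic, at B3LYP-D3(BJ)/def2-SVP in the gas phase, counted from the complex of the two partners; how far a bond has come means the share made of its change in Wiberg bond order between the path's two ends. This step's barrier is 9.9 kcal/mol and its reaction energy -108.8 kcal/mol. At the saddle point C2-C3 measures 2.33 Å (bond order 0.22) and N6-C4 measures 2.48 Å (bond order 0.16). There the two forming bonds have come 15% of their way on the mean; in its class, 149 steps computed alike, the median is 15% and eight of ten lie between 13% and 17%: this step lies inside that span. Of these steps the half with a reaction energy of -107.9 kcal/mol or under has its saddle points at a median of 14%, the other half at 16%: 2 points apart, the more downhill half the less far along, but step by step the tie is weak (a correlation of +0.44 between reaction energy and progress; under +0.50): in this class the two halves do not part clearly; this step is of the more downhill half. Three classes computed alike, in the order of their median reaction energies, each with that median and with the median of how far the bonds have come at its saddle points: this step's own class, 149 steps: -107.9 kcal/mol, 15%; 36 steps of the kind a transfer of two hydrogens from an amine borane to an imine: -19.1 kcal/mol, 38%; 508 steps of the kind a [1,5]-sigmatropic hydrogen shift: -3.4 kcal/mol, 49%. On a next step of this step's class allow for 2 points to either side of the class's median: eight of ten or more of its steps lie within that.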